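How does a vinyl carbon change hands from one nitrogen to the other within a single molecule, and what does that exchange cost? Let us put the reactant `C=[CH:7]/[N:4]=[C:5](/O)[NH2:8]` on the board and read it slowly. C5 sits in the middle: it carries a hydroxyl group, it is doubly bonded to N4, and it holds the amino nitrogen N8. N4 in turn is bonded to C7, the inner carbon of a vinyl group. On the product side we draw two molecules, `O[C:5]#[N:4]` and `C=[CH:7][NH2:8]`. In the product drawn with the hydroxyl group, C5 and N4 share a triple bond. In the other, C7 is bonded to N8.

So we can write down the bookkeeping from the drawings alone. N8-C7 forms. C7-N4 breaks. C5-N8 breaks. The four atoms C7, N4, C5 and N8 are the ones involved, and at the transition state the reacting atoms form a ring of four atoms. The questions we want answered are these. How close has N8 come to C7 at the saddle point? How much of its hold on C7 does N4 keep there? And how far has C5 let go of N8?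

The energies are electronic energies at B3LYP-D3/TZVP in the gas phase, each side as the set optimised it, each molecule on its own: the energies and the saddle point come from the RGD1 data set, which assigned the saddle point to this reaction with a trained classifier and reports no path followed from it at a DFT level. Ours are the bond orders (Wiberg, IAO basis) and the IAO charges, at B3LYP-D3(BJ)/def2-SVP on the set's geometries.

We look at the geometry of the ring, where the optimised structure has lengths of 1.71 Å for N8-C7 and 1.88 Å for C7-N4 and 1.47 Å for C5-N8 at the transition state. For the carbon that changes hands we ask about both of its partners: N8-C7 has made 57% of its change in bond order, and C7-N4 has made 53% of its change in bond order. The bond from C5 to the amino nitrogen is the remaining one to ask about, and here C5-N8 has made 26% of its change in bond order. Setting it beside the new bond, at the transition state, N8-C7 is further along than C5-N8. In bond orders, the bond order of C7-N4 at the transition state, 0.51, is smaller than that of C5-N8, 0.88. What of the bond between C5 and N4, drawn double in the reactant and triple in the product? The calculation finds a bond order of 1.96 for C5-N4 at the transition state. Which side does the whole picture look like? On that, the three forming and breaking bonds have made 45% of their change in bond order on average, and the saddle point is central.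

Now we can ask how high this four-membered arrangement stands. The computed answer is a barrier of 79.5 kcal/mol above the reactant. How do the two sides compare in energy? The calculation has a reaction energy that comes to 24.5 kcal/mol. For the way back, where the two product molecules recombine, we have a reverse barrier above the separate products that comes to 55.0 kcal/mol.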